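Notes to self on the boat path of this rearrangement, forecast against calculation.

What the forecaster could see: the two structures, the bonds that change, the level and medium, and the fact that the reacting atoms form a six-membered ring in a boat shape. What it could not see: any number from the calculation. The reactant is `O[C@H:6]([CH2:5][CH:9]=[CH2:4])[CH:3]=[CH2:7]` and the product is `O/[CH:6]=[CH:3]/[CH2:7][CH2:4][CH:9]=[CH2:5]`. Reading the drawings, C5-C6 breaks and C4-C7 forms. C6 carries the hydroxyl group, and in the product it sits in a double bond to C3, so the alcohol has become an enol. C9-C5 rises to a double bond, C6-C3 rises to a double bond, C4-C9 drops to a single bond and C3-C7 drops to a single bond. Six carbons take part, and nothing else in the molecule changes its connections.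

Now the forecast. The forecaster reasoned that the hydroxyl on C6 would weaken the bond that breaks there. It expected that bond to be stretched further than the new contact had closed, so the breaking distance should be the longer of the two at the saddle point. The forecaster thought the step would release some energy, since the product holds an oxygen-bearing double bond. It reasoned that this would push the transition state slightly toward the reactant side, yet it expected the reorganisation to stay near its midpoint, and its guess was a central transition state. On the barrier, the forecaster argued that the boat arrangement should cost extra over a chair, because the two three-carbon parts would lie eclipsed. It expected the hydroxyl group to take something off the value it assumed for the parent chain without substituents.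

Next, what the calculation gives, geometry before energy. The starting point is C5-C6 measuring 1.55 Å at the reactant end of the path, an ordinary single bond. The saddle point shows C4-C7 at 2.30 Å and C5-C6 at 2.26 Å at the transition state. Once the new bond is made, the calculation gives C4-C7 measuring 1.55 Å at the product end of the path.

For how far the bonds have gone I need a definition: by bond order is meant the Wiberg bond order in the IAO basis, by charge the IAO charge, at B3LYP-D3(BJ)/def2-SVP. The calculation gives a C4-C7 bond order of 0.35 at the transition state and a C5-C6 bond order of 0.36. The four bonds along the two three-carbon parts come next. On the side of C9 the calculation gives a C9-C5 bond order of 1.47 and a C4-C9 bond order of 1.50. On the side of C3 it gives a C6-C3 bond order of 1.39 and a C3-C7 bond order of 1.52. In terms of progress, C4-C7 stands at 35% of its change in bond order, and C5-C6 stands at 63% of its change in bond order. Averaged, the two forming and breaking bonds have made 49% of their change in bond order on average. As for the course of the path, the path has a single stage.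

The charge on the hydroxyl-bearing carbon is worth a look, given the forecaster's argument. The calculation gives a charge of 0.11 e on C6 at the reactant end of the path and then a charge of 0.09 e on C6 at the transition state.

Now the energies, with the convention stated once: the level is ωB97M-V/def2-TZVP//B3LYP-D3(BJ)/def2-SVP in the gas phase and the energies are given in electronic energy with zero-point energy, unless something else is named; a barrier is counted from the minimum at the reactant end of the path. The calculation gives a barrier of 45.0 kcal/mol in electronic energy with zero-point energy above the minimum at the reactant end of the path at ωB97M-V/def2-TZVP//B3LYP-D3(BJ)/def2-SVP in the gas phase. For the balance between the two ends it gives a reaction energy of -2.2 kcal/mol in electronic energy with zero-point energy between the minima at the two ends of the path at ωB97M-V/def2-TZVP//B3LYP-D3(BJ)/def2-SVP in the gas phase.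

Verdicts, item by item. On the height of the climb: the blind forecast of 40.0 kcal/mol for the barrier in electronic energy with zero-point energy above the minimum at the reactant end of the path at ωB97M-V/def2-TZVP//B3LYP-D3(BJ)/def2-SVP in the gas phase came out 5.0 kcal/mol too low. On where the saddle point lies along the reorganisation: the blind forecast that the transition state would be central holds: the transition state is central. On the new bond: the blind forecast of 2.10 Å for C4-C7 at the transition state came out 0.20 Å too short. On the bond at the hydroxyl-bearing carbon: the forecast of 2.25 Å for C5-C6 came out 0.01 Å too short, which counts as a hit.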